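Let us start with what the forecaster has on the board, and what it lacks. It has the two drawn molecules, the products, and the bonds that change; it has no length, no energy and no bond order from any calculation. To fix our names: partner A is `N#C[C:6]1=[CH:3]CCC1=O`, which bears C3 and C6, and partner B is `[O:7]=[C:1]([O:9][OH:2])C(F)(F)F`, which bears C1, O2, H2, O7 and O9. Partner A is a five-membered ring with a ketone, a double bond between C6 and C3, and a cyano group on C6, while C3 carries a hydrogen. Partner B is a peracid with a trifluoromethyl group on C1. On the product side O2 bridges C6 and C3 as an epoxide, and the former H2 sits on O7 of the acid that leaves. As drawn, C6-O2, C3-O2 and H2-O7 form, and O2-H2 and O2-O9 break.

Now the reasoning from the drawings alone. The forecaster reasoned that the ketone and the cyano group pull electron density out of the double bond. It expected such a double bond to be a poor donor toward the oxygen that is delivered. The forecaster thought the trifluoromethyl group would make that oxygen keener and would steady the departing acid fragment, but it expected this to make up only part of the handicap. The barrier should therefore lie above that of a plain alkyl-substituted alkene. On geometry, the forecaster argued that C6 carries both withdrawing groups and no hydrogen, so the oxygen should lean toward C3. It expected the two new carbon-oxygen contacts to be unequal, with the one to C6 the longer. Finally, the forecaster pictured the oxygen-oxygen bond as stretched while the proton would still rest on O2, and it concluded that the transition state would be central.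

We turn to the optimised saddle point and begin with the contact at the substituted carbon. There we find a C6-O2 distance of 2.24 Å at the transition state. The forecast of 2.28 Å for C6-O2 was 0.04 Å too long, which counts as a hit. At the carbon that bears the hydrogen, the structure has a C3-O2 distance of 1.88 Å. On this second contact, the forecast of 2.02 Å for C3-O2 was 0.14 Å too long, which counts as a hit.

The peracid side comes next. The peroxide link shows an O2-O9 distance of 1.81 Å, against an O2-O9 distance of 1.43 Å at the reactant end of the path. For the proton, O2-H2 at the transition state, 1.01 Å, is shorter than H2-O7, 1.70 Å.

How much does it cost to reach this geometry? A word on conventions before any energy goes on the board: barriers are counted from the separated molecules; unless something else is named they are given in electronic energy, in the gas phase, at ωB97M-V/def2-TZVP//B3LYP-D3(BJ)/def2-SVP. Splitting the climb between the fragments, we note that the electronic distortion energy of partner B at B3LYP-D3(BJ)/def2-SVP in the gas phase, 23.7 kcal/mol, is larger than that of partner A, 3.6 kcal/mol. Set against these costs is an electronic interaction energy of -14.9 kcal/mol between the two distorted partners at the transition state at B3LYP-D3(BJ)/def2-SVP in the gas phase. For the barrier itself we write up a 25.7 kcal/mol barrier in electronic energy above the separated molecules at ωB97M-V/def2-TZVP//B3LYP-D3(BJ)/def2-SVP in the gas phase. The blind forecast of 22.0 kcal/mol for the barrier in electronic energy above the separated molecules at ωB97M-V/def2-TZVP//B3LYP-D3(BJ)/def2-SVP in the gas phase was 3.7 kcal/mol too low.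

What remains is where on the path this saddle point sits, and for that we need bond orders. As to their meaning here, bond orders are Wiberg bond orders in the IAO basis and charges are IAO charges, at B3LYP-D3(BJ)/def2-SVP. Among the bonds to O2, O2-O9 stands at 47% of its change in bond order at the transition state, and C3-O2 stands at 45% of its change in bond order. At the other alkene carbon, C6-O2 stands at 25% of its change in bond order. The proton transfer has its own two entries: H2-O7 stands at 10% of its change in bond order, and O2-H2 stands at 9% of its change in bond order. Over the whole set, the several forming and breaking bonds have made 27% of their change in bond order on average. Regarding the position, the blind forecast that the transition state would be central does not hold: the transition state is early.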